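At the reactant end of the path stands `C[C:4]1(C)[O:6][CH:2]=[C:5]1C1OCCO1`. The molecule contains a four-membered ring with one oxygen atom and three carbon atoms. O6, C2, C5 and C4 make up that ring, in this sequence, and the bond from C4 back to O6 closes it. C4 is a saturated carbon that carries two methyl groups. C2 carries one hydrogen and is drawn with a double bond to C5. C5 also carries a second ring. That second ring is five-membered, with two oxygen atoms and three carbon atoms, and it is attached through the carbon between its two oxygen atoms.

As drawn, the step is `C[C:4]1(C)[O:6][CH:2]=[C:5]1C1OCCO1>>C[C:4](C)=[C:5](C1OCCO1)[CH:2]=[O:6]`. The step drawn here, read from left to right, is a four-electron ring opening of a 2H-oxete. The drawing marks one bond that breaks, O6-C4. O6-C2 rises to a double bond, C5-C4 rises to a double bond, and C2-C5 drops to a single bond. On the right-hand side, C2 is the carbon of an aldehyde group, C4 still bears its two methyl groups, and C5 still bears the five-membered ring, which is drawn alike on both sides.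

Two conventions apply from here on. Unless something else is named, barriers are counted from the minimum at the reactant end of the path and given in electronic energy, in the gas phase, at B3LYP-D3(BJ)/def2-SVP. Bond orders are Wiberg bond orders in the IAO basis. The path runs in one stage.

The atoms to look at are O6 and C4, which share the bond that breaks: at 26% of the stretch of the path in which the bonds change, the electronic energy at B3LYP-D3(BJ)/def2-SVP in the gas phase is 16.7 kcal/mol above the minimum at the reactant end of the path, with O6-C4 at 1.82 Å (bond order 0.69). Where on the stretch does O6-C4 reach the midpoint of its change? O6-C4 is half changed at 54% of the stretch of the path in which the bonds change. Where does the transition state lie? The transition state lies at 61% of that stretch. How far has O6-C4 changed at the transition state? At the transition state the breaking bond stands at 59% of its change in bond order; under 40% counts as early and over 60% as late, so it is central; the per cent of the stretch measures something else, the place on the way. How high does the transition state stand? The calculation gives a 23.1 kcal/mol barrier in electronic energy above the minimum at the reactant end of the path at B3LYP-D3(BJ)/def2-SVP in the gas phase. Beside it stands a 26.8 kcal/mol barrier in electronic energy above the minimum at the reactant end of the path at ωB97M-V/def2-TZVP//B3LYP-D3(BJ)/def2-SVP in the gas phase.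

The bond to look at again is O6-C4: at 76% of the stretch of the path in which the bonds change, the electronic energy at B3LYP-D3(BJ)/def2-SVP in the gas phase is 21.7 kcal/mol above the minimum at the reactant end of the path, with O6-C4 at 2.23 Å (bond order 0.25). At 76% of that stretch the path is not yet at its end: the energy there lies 43.3 kcal/mol above the minimum at the product end of the path. The computed profile closes with a reaction energy that comes to -21.6 kcal/mol in electronic energy between the minima at the two ends of the path at B3LYP-D3(BJ)/def2-SVP in the gas phase.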